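On the left of `CC(C)Cc1cccc[c:1]1[C:6](=O)[N:4]=[N+:5]=[N-:7]>>CC(C)Cc1cccc[c:1]1[N:4]=[C:6]=O.[N:5]#[N:7]` a benzene ring carries two groups on neighbouring ring carbons: at C1 the carbonyl carbon C6, and on the ring carbon next to C1 an isobutyl group, joined to the ring through its methylene end. The step drawn here, read from left to right, is a Curtius rearrangement.

The reactant `CC(C)Cc1cccc[c:1]1[C:6](=O)[N:4]=[N+:5]=[N-:7]` is an acyl azide. C6 bears three partners: the ring carbon C1, a doubly bonded oxygen and the nitrogen N4. The azide group is a chain of three nitrogens, N4, N5 and N7, drawn with double bonds along its length, a formal plus charge on the middle atom N5 and a formal minus charge on the end atom N7. N4 is bonded to C6 and N5 and carries no hydrogen. C1 carries no hydrogen either. Of its two ring neighbours, one bears the isobutyl group and the other a hydrogen. The side chain and the remaining ring atoms are drawn alike on both sides of the arrow.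

One new bond appears in this step: C1-N4 forms. Two bonds are lost: C1-C6 breaks and N4-N5 breaks. Two more bonds change as drawn: C6-N4 rises to a double bond, and N5-N7 rises to a triple bond.

The product `CC(C)Cc1cccc[c:1]1[N:4]=[C:6]=O` is an isocyanate: the ring carbon C1 now bears N4, and C6 stands between N4 and its oxygen, with a double bond on each side. The other product, `[N:5]#[N:7]`, is a nitrogen molecule made of N5 and N7, and neither product carries a formal charge.

Counted from the reactant at its lowest located minimum: electronic energies, gas phase, geometries from B3LYP-D3(BJ)/def2-SVP throughout. The barrier of this step: 37.2 kcal/mol at B3LYP/def2-SVP; 37.4 kcal/mol at B3LYP-D3(BJ)/def2-SVP; the move, +0.2 kcal/mol. Of its class 203 steps are computed alike: for them that move has a median of +0.3 kcal/mol, and eight of ten lie between -0.2 kcal/mol and +0.6 kcal/mol: this step lies inside that span. The class's median move, +0.3 kcal/mol, is small: what counts on a next step of this class computed alike is the allowance: the barrier at B3LYP/def2-SVP with the median added came within 0.5 kcal/mol of the barrier at B3LYP-D3(BJ)/def2-SVP in eight of ten or more of these steps. On this step itself 37.2 kcal/mol with the median added gives 37.5 kcal/mol, 0.1 kcal/mol from the 37.4 kcal/mol at B3LYP-D3(BJ)/def2-SVP: within that allowance. B3LYP-D3(BJ)/def2-SVP puts this step's barrier too high: on the same geometries ωB97M-V/def2-TZVP gives 28.6 kcal/mol.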